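The bonds that have to be made and broken between the labelled atoms are read from the reaction as drawn: `C[c:8]1[cH:2][cH:5]c(=O)o[cH:7]1.FC(F)(F)[C:1]#[CH:9]>>C[C:8]1=[CH:2][C@@H:5]2C(=O)O[C@H:7]1[CH:9]=[C:1]2C(F)(F)F`. As drawn, from left to right, this step is a Diels-Alder reaction of a 2-pyrone with an alkyne.

The pyrone `C[c:8]1[cH:2][cH:5]c(=O)o[cH:7]1` is a six-membered ring of five carbons and one oxygen, and the ring carbonyl carbon and ring oxygen make up a cyclic ester group. Going round the ring from the carbonyl carbon, the atoms are C5, C2, C8 and C7, then the ring oxygen, which closes back onto the carbonyl carbon. Written with localised bonds, the ring has double bonds at C5-C2 and C8-C7, and the single bond C2-C8 joins them. The alkyne `[CH:9]#[C:1]C(F)(F)F` has its triple bond between C1 and C9.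

Two bonds form. C5-C1 is a new bond that joins the pyrone carbon attached to the carbonyl carbon to the alkyne carbon bearing the trifluoromethyl group. C7-C9 is a new bond that joins the pyrone carbon attached to the ring oxygen to the alkyne carbon bearing hydrogen. Four further bonds change their order. C5-C2 drops to a single bond, C8-C7 drops to a single bond, C2-C8 rises to a double bond, and C1-C9 goes from a triple bond to a double bond.

The reacting atoms carry different groups. C5 bears one hydrogen and the carbonyl carbon of the ester group. C7 bears one hydrogen and the ring oxygen. C1 bears the trifluoromethyl group directly, and C9 bears one hydrogen. The methyl group stands on C8, next to C7, and C2, next to C5, bears one hydrogen.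

In the product `C[C:8]1=[CH:2][C@@H:5]2C(=O)O[C@H:7]1[CH:9]=[C:1]2C(F)(F)F`, C5 and C7 are bridgehead carbons, each with one hydrogen and three bonds to other ring atoms. Three links connect them: the double bond C2-C8, the double bond C1-C9, and the ester group, with its carbonyl carbon on C5 and its oxygen on C7. The trifluoromethyl group now stands on an alkene carbon attached to C5, and the methyl group stands on an alkene carbon attached to C7.

A bond's progress is the share made of its change in Wiberg bond order from end to end of the path; the energies, electronic, in the gas phase, at B3LYP-D3(BJ)/def2-SVP, count from the complex of the two partners. This step's barrier is 24.1 kcal/mol and its reaction energy -37.2 kcal/mol. The saddle point has C5-C1 at 2.29 Å (bond order 0.28) and C7-C9 at 2.22 Å (bond order 0.33). On the mean the two forming bonds have come 31% of their way at the saddle point; the 234 steps of its class computed alike show a median of 33%, eight of ten between 31% and 35%: this step lies at the lower edge of that span, within a point of its end. Of these steps the half with a reaction energy of -32.0 kcal/mol or under has its saddle points at a median of 32%, the other half at 34%: in this class the bonds have come less far at the saddle points of the more downhill steps; this step is of the more downhill half. Three classes, computed alike and ordered by their median reaction energies, each with that median and, behind it, the median of how far the bonds have come at its saddle points: 144 steps of the kind a reduction of a carbonyl group by a borane (hydride from boron to carbon): -41.0 kcal/mol, 31%; this step's own class, 234 steps: -32.0 kcal/mol, 33%; 51 steps of the kind a ring opening of an aziridine to an azomethine ylide: -1.2 kcal/mol, 58%. A next step of this step's class has 2 points to allow for around the class's median: eight of ten or more of its steps keep within that; less far the more downhill that next step is. At the more reliable ωB97M-V/def2-TZVP the median reaction energy for the ring opening of an aziridine to an azomethine ylide would be about +7 kcal/mol in place of -1.2 kcal/mol, so over half of the steps counted for it are uphill, not downhill.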